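What stands on the two sides of this step, and which bonds between labelled atoms differ from one side to the other? In `COC(=O)[C@@H]1C[C@@H:3]2[N:7]=[N:9][C@H:4]1[CH:8]=[N:5]2>>COC(=O)[C@@H]1C[CH:3]=[N:5][CH:8]=[CH:4]1.[N:9]#[N:7]`, a methylene group stands next to C3, and next to C4 stands the ring carbon that bears the methyl ester group. As drawn, from left to right, this step is a retro-Diels-Alder loss of dinitrogen from the bridged adduct of an azine and an alkene or allene. The left side holds one molecule, `COC(=O)[C@@H]1C[C@H:3]2[N:5]=[CH:8][C@@H:4]1[N:9]=[N:7]2`, a bicycle whose bridgeheads C3 and C4 each carry one hydrogen and are joined by three bridges of two atoms each. The first bridge is the nitrogen pair N7 and N9, joined by a double bond, with N7 on C3 and N9 on C4. The second is N5 and C8, also joined by a double bond, with N5 on C3 and C8 on C4. The third is the methylene group and the ester-bearing carbon. The right side holds two molecules. One is `[N:9]#[N:7]`, dinitrogen, built from N7 and N9. The other is `COC(=O)[C@H]1[CH:4]=[CH:8][N:5]=[CH:3]C1`, a six-membered ring with N5 as its one nitrogen and the chain C3, N5, C8, C4 within it. Two bonds break, C4-N9 and N7-C3, and no new pair of atoms becomes bonded. N7-N9 rises to a triple bond. C3-N5 rises to a double bond, as does C4-C8. N5-C8 drops to a single bond. The class is one in which one molecule becomes two; the level is B3LYP-D3(BJ)/def2-SVP in the gas phase, for geometries and harmonic frequencies too; both reaction energies are taken between the separate, relaxed molecules of the two sides, the reactant side's energy being taken off the product side's. This step has an electronic reaction energy of -30.5 kcal/mol; with zero-point energy it stands at -34.9 kcal/mol: a correction of -4.4 kcal/mol. The correction is a change in zero-point energy, the energy that every vibration keeps even at absolute zero: two molecules made from one have fewer vibrations together than the one had. For the 8,144 computed steps of whatever class in which one molecule becomes two, the largest with 24 non-hydrogen atoms, the corrections centre on a median of -3.8 kcal/mol, with four in five between -5.0 kcal/mol and -2.4 kcal/mol; without a class to go by, the estimate is the electronic reaction energy less 3.8 kcal/mol, give or take 1.4 kcal/mol. For the 538 steps counted in this class alone the correction has a median of -4.1 kcal/mol and spans -4.4 kcal/mol to -3.8 kcal/mol in four cases of five; this step's own correction lies at the lower end of that range. The reaction energy with zero-point energy of a further step of this class is estimated by its electronic reaction energy less 4.1 kcal/mol, the margin being 0.3 kcal/mol (how far that range reaches from its median); what the margin covers is the correction's spread, not the error of a reaction energy. Here the rule by the count of molecules yields -34.3 kcal/mol and the calculation -34.9 kcal/mol: a gap of 0.6 kcal/mol, inside that rule's margin of 1.4 kcal/mol. By the class's rule the estimate is -30.5 kcal/mol less 4.1 kcal/mol, or -34.6 kcal/mol: a gap of 0.3 kcal/mol to the computed -34.9 kcal/mol, inside that rule's margin of 0.3 kcal/mol; of the two the class's rule lands nearer.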